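Look at the bonds to be made and broken in `c1cc([C:3]([C:9]2=[C:1]([CH3:4])CCCC2)=[O:7])co1>>c1cc(/[C:3](=[C:9]2\CCCC[C:1]2=[CH2:4])[OH:7])co1`: H4-O7 forms and H4-C4 breaks. The step drawn here, read from left to right, is a [1,5] sigmatropic shift of hydrogen from a methyl group, cis to the carbonyl group, to the oxygen of an enone or enal, giving a dienol. What is the starting molecule? It is the ketone `[CH3:4][C:1]1=[C:9]([C:3](=[O:7])c2ccoc2)CCCC1`. Its carbonyl carbon C3 carries O7 and two carbon substituents: a furan ring, bonded through a carbon that is not next to the ring oxygen, and C9 of a six-membered carbocycle. C9 and C1 are the alkene carbons of that carbocycle, and C1 also bears the methyl carbon C4, which holds H4. Where does H4 go? It passes from C4 to O7, the two ends of the chain O7, C3, C9, C1, C4. What happens along that chain? C4-C1 rises to a double bond, C1-C9 drops to a single bond, C9-C3 rises to a double bond, and C3-O7 drops to a single bond. What is new in the product `[CH2:4]=[C:1]1CCCC/[C:9]1=[C:3](/[OH:7])c1ccoc1`? C3 now bears a hydroxyl group, and C4 is a methylene end on C1. Counted from the reactant at its lowest located minimum: electronic energies, gas phase, geometries from B3LYP-D3(BJ)/def2-SVP throughout. The barrier of this step: 33.0 kcal/mol at M06-2X/def2-TZVP; 33.9 kcal/mol at ωB97M-V/def2-TZVP; the move, +0.9 kcal/mol. Computed alike, 225 steps of its class show a median move of +0.5 kcal/mol; eight of ten are found in the span from +0.2 kcal/mol to +0.8 kcal/mol: this step lies over the upper end of that span. The ωB97M-V/def2-TZVP barrier of a next step computed alike is estimated from its M06-2X/def2-TZVP barrier by adding the class's median, and 0.3 kcal/mol is the allowance: among the steps counted the allowance covered eight of ten or more. With nothing added this step's barriers at M06-2X/def2-TZVP and at ωB97M-V/def2-TZVP lie 0.9 kcal/mol apart; with the median added the sum reads 33.5 kcal/mol and misses by 0.4 kcal/mol: outside the allowance. This step belongs to the 225 steps counted.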